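`Cl/[CH:4]=[CH:1]\[CH:5]=[CH2:9].COC(=O)[C:8](F)=[CH2:6]`

Let us draw the ring in which the bonds change: C9, C5, C1, C4, C6, C8, six atoms, closed at the transition state in the exo arrangement with the diene s-cis. The diene is `Cl/[CH:4]=[CH:1]\[CH:5]=[CH2:9]`. Its chlorine stands on C4, and C9 is its methylene end. The other molecule is `COC(=O)[C:8](F)=[CH2:6]`, where C8 bears the fluorine and the ester group and C6 is a methylene end. Two new bonds form, C9-C8 and C4-C6. C9-C5, C1-C4 and C8-C6 each drop to a single bond, and C5-C1 rises to a double bond. What we get is the cyclohexene `COC(=O)[C@@]1(F)CC=C[C@@H](Cl)C1`, with fluorine and ester on one ring carbon and chlorine on another.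

So there is one saddle point on the board. How high does it lie? And what do we mean when we say "the barrier": which kind of energy, and which standard state? Before we write any value we fix our convention: barriers are counted from the separated molecules; unless something else is named they are given in electronic energy, in the gas phase, at ωB97M-V/def2-TZVP//B3LYP-D3(BJ)/def2-SVP.

We begin with the bare quantity, for which the calculation gives a 26.1 kcal/mol barrier in electronic energy above the separated molecules at ωB97M-V/def2-TZVP//B3LYP-D3(BJ)/def2-SVP in the gas phase. Now we walk along the kinds of energy, one at a time. What does the zero-point energy do? Here going from electronic energy to electronic energy with zero-point energy at B3LYP-D3(BJ)/def2-SVP in the gas phase raises the barrier, counted from the separated molecules, by 1.4 kcal/mol. Next we ask about the thermal terms, and going from electronic energy to enthalpy at B3LYP-D3(BJ)/def2-SVP in the gas phase moves the barrier, counted from the separated molecules, by 0.7 kcal/mol, which counts as about the same. We write down a 26.7 kcal/mol barrier in enthalpy above the separated molecules at ωB97M-V/def2-TZVP//B3LYP-D3(BJ)/def2-SVP in the gas phase.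

Then comes the step to free energy, with two molecules becoming one species at the saddle point. How far does that move the value? In the harmonic treatment, going from electronic energy to free energy (harmonic, 1 atm) at B3LYP-D3(BJ)/def2-SVP in the gas phase raises the barrier, counted from the separated molecules, by 15.0 kcal/mol. On the board that stands as a 41.1 kcal/mol barrier in free energy (harmonic, 1 atm) above the separated molecules at ωB97M-V/def2-TZVP//B3LYP-D3(BJ)/def2-SVP in the gas phase.

What of the standard state? With the same harmonic vibrations we find a 39.2 kcal/mol barrier in free energy (harmonic, 1 M) above the separated molecules at ωB97M-V/def2-TZVP//B3LYP-D3(BJ)/def2-SVP in the gas phase.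

One choice remains, the handling of the soft vibrations. In the treatment after Grimme, the entropy of each vibration is placed between that of a harmonic oscillator and that of a free rotor, closer to the rotor the softer the vibration is, while zero-point energy and enthalpy stay harmonic. Applied to our saddle point, going from electronic energy to free energy (low modes after Grimme, 1 atm) at B3LYP-D3(BJ)/def2-SVP in the gas phase raises the barrier, counted from the separated molecules, by 15.5 kcal/mol. At the other standard state this treatment yields a 39.7 kcal/mol barrier in free energy (low modes after Grimme, 1 M) above the separated molecules at ωB97M-V/def2-TZVP//B3LYP-D3(BJ)/def2-SVP in the gas phase. The last entry on our board, for the same saddle point, is a 41.6 kcal/mol barrier in free energy (low modes after Grimme, 1 atm) above the separated molecules at ωB97M-V/def2-TZVP//B3LYP-D3(BJ)/def2-SVP in the gas phase.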